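`O=[N+]([O-])c1ccc([C:6]2=[CH:11][C@H:1]3[O:3][C:8](=O)[C@:2]2(F)[CH:7]=[CH:9]3)cc1>>O=[C:8]=[O:3].O=[N+]([O-])c1ccc(-[c:6]2[c:2](F)[cH:7][cH:9][cH:1][cH:11]2)cc1`

`O=[N+]([O-])c1ccc([C:6]2=[CH:11][C@H:1]3[O:3][C:8](=O)[C@:2]2(Cl)[CH:7]=[CH:9]3)cc1>>O=[C:8]=[O:3].O=[N+]([O-])c1ccc(-[c:6]2[c:2](Cl)[cH:7][cH:9][cH:1][cH:11]2)cc1`

One class holds both reactions shown: taken from left to right as drawn, either one is a retro-Diels-Alder loss of carbon dioxide from the bicyclic adduct of a 2-pyrone and an alkyne.

Fluorine in the fluoro member and chlorine in the chloro member are the single change between the two structures, and this halogen stands on C2. On the left-hand side of each reaction stands one bicyclic molecule with C1 and C2 as bridgeheads, joined by three bridges: C6 and C11 with a double bond between them, C7 and C9 with a double bond between them, and O3 with the carbonyl carbon C8. C6 carries the para-nitrophenyl group. On the right-hand side stand two molecules: carbon dioxide, made up of C8, O3 and the carbonyl oxygen, and a biaryl whose benzene ring holds C1, C11, C6, C2, C7 and C9. Two bonds break in both members: C2-C8 and C1-O3. No connection between atoms appears on the right-hand side that is absent on the left. O3-C8 rises to a double bond. C2-C7, C2-C6, C9-C1 and C1-C11 gain double-bond character as bonds of the benzene ring, and C7-C9 and C6-C11, drawn double on the left, become bonds of that ring as well. On the left-hand side the halogen sits directly on the bridgehead C2, one of the atoms that loses a bond. On the right-hand side it stands on C2 as a ring carbon, next to C6 and across the ring from C1, the other atom that loses a bond.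

Reactants and products keep the structures optimised at B3LYP-D3(BJ)/def2-SVP, at whichever level their energy is computed; what is compared throughout is the electronic reaction energy in the gas phase; for both members the reaction energy is taken between the separate, relaxed molecules of the two sides, right-hand side less left-hand side; reaction energies are ranked with their signs, the more negative being the lower, and not ranked at 1.0 kcal/mol or less apart.

At B3LYP/def2-SVP, -56.8 kcal/mol is computed as the reaction energy of the fluoro member, -58.3 kcal/mol as that of the chloro member: a difference of 1.5 kcal/mol, and the chloro member lies lower.

At B3LYP-D3(BJ)/def2-SVP the reaction energy of the fluoro member is -51.2 kcal/mol and that of the chloro member -52.0 kcal/mol; the two differ by 0.8 kcal/mol: too close to call.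

On paper, the chloro member's reaction forwards and the fluoro member's backwards add up to an exchange, whose energy is the chloro member's reaction energy less the fluoro member's.

On going from B3LYP/def2-SVP to B3LYP-D3(BJ)/def2-SVP the reaction energy of the fluoro member shifts by +5.6 kcal/mol, the one of the chloro member by +6.3 kcal/mol; with its sign, the difference is -1.5 kcal/mol before and -0.8 kcal/mol after the change, 0.7 kcal/mol apart.

For this class the count runs over 329 pairs, which draw on 247 reactions: by size, reaction energies shift by 5.8 kcal/mol in the median and differences change by 0.2 kcal/mol; eight in ten differences change by no more than 0.4 kcal/mol; ranking is possible at B3LYP/def2-SVP for 251 pairs: at B3LYP-D3(BJ)/def2-SVP the ranking comes out the same in 239, opposite in none, too close to call in 12; this pair was itself counted for the class.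

If a further pair from the class is to be judged, take the difference as it stands at B3LYP/def2-SVP and use that value at B3LYP-D3(BJ)/def2-SVP: eight pairs out of ten stay within 0.4 kcal/mol; of the 251 ranked pairs the ranking survives in 239; for a single reaction energy the median shift is 5.8 kcal/mol: at least twice a difference's 0.2 kcal/mol; the accuracy of either level is not what these counts test.

This pair's own difference changes by 0.7 kcal/mol between the two settings, outside the rule's 0.4 kcal/mol; the ranking that can be given at B3LYP/def2-SVP, with the chloro member lower, is too close to call at B3LYP-D3(BJ)/def2-SVP.

How often such an estimate holds was counted on some computed cases of the class; for further cases it may hold less often.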